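In `COc1cccc([C-:1]([CH:5]=[CH2:2])[N+:8](C)=[CH2:9])c1>>COc1cccc([C:1]2=[CH:5][CH2:2][CH2:9][N:8]2C)c1`, one bond has to be made, C9-C2, and no pair of atoms loses its connection; three further bonds change their order. The step drawn here, read from left to right, is a 1,5-electrocyclisation of a C-vinyl azomethine ylide. The reactant carries a formal negative charge on C1 and a formal positive charge on N8, and these two atoms are bonded to each other. C1 bears three groups: a phenyl ring with a methoxy group in the meta position, the nitrogen N8, and the vinyl carbon C5. C5 holds one hydrogen and is double-bonded to C2, a terminal methylene carbon. N8 carries a methyl group and is double-bonded to C9, another terminal methylene carbon. The reacting atoms therefore form an open chain of five, running C2, C5, C1, N8, C9, and each end of that chain bears two hydrogens and no substituent. These two ends are the atoms joined by the new bond. Along the chain, C5-C2 drops to a single bond. C1-C5 rises to a double bond. N8-C9 drops to a single bond. The aryl ring, its methoxy group and the methyl group on N8 stand outside the set of bonds that change. The product is neutral and holds a new five-membered ring of C1, C5, C2, C9 and N8, in which C1 bears the aryl ring and a double bond to C5, C2 and C9 are methylene carbons joined to each other, and N8 is a neutral amine nitrogen. Counted from the reactant at its lowest located minimum: electronic energies, gas phase, geometries from B3LYP-D3(BJ)/def2-SVP throughout. At B3LYP-D3(BJ)/def2-SVP this step's barrier is 10.7 kcal/mol, at ωB97M-V/def2-TZVP 9.1 kcal/mol: a move by -1.6 kcal/mol. Of its class 93 steps are computed alike: for them that move has a median of -1.6 kcal/mol, and eight of ten lie between -1.9 kcal/mol and -0.6 kcal/mol: this step lies inside that span. A next step of this class computed alike: its barrier at B3LYP-D3(BJ)/def2-SVP plus the class's median, give or take 1.0 kcal/mol, is what to expect at ωB97M-V/def2-TZVP: it held in eight of ten or more of these steps. On this step itself 10.7 kcal/mol with the median added gives 9.1 kcal/mol, 0.0 kcal/mol from the 9.1 kcal/mol at ωB97M-V/def2-TZVP: within that allowance; with nothing added the two barriers lie 1.6 kcal/mol apart; this step is one of the 93 steps counted.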